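`CC(=O)[N-:6]/[N+:1](C)=[N:5]/C.C[CH:8]=[CH2:4]`

Two bonds have to be made in this step, N5-C8 and N6-C4, and both can be read off the reaction as drawn: `CC(=O)[N-:6]/[N+:1](C)=[N:5]/C.C[CH:8]=[CH2:4]>>CC(=O)[N:6]1[N:1](C)[N:5](C)[C@H:8](C)[CH2:4]1`. As drawn, from left to right, this step is a 1,3-dipolar cycloaddition of an azimine to an alkene. The azimine `C/[N:5]=[N+:1](\C)[N-:6]C(C)=O` is an open chain of three nitrogen atoms. N6, at one end, carries an acetyl group and the formal negative charge. N1, in the middle, carries a methyl group and the formal positive charge. N5, at the other end, carries a methyl group and is drawn with a double bond to N1. The alkene `[CH2:4]=[CH:8]C` is propene: C8 is the internal alkene carbon, bearing a methyl group and one hydrogen, and C4 is the terminal methylene carbon. The acetyl-bearing N6 joins the methylene end C4, and the methyl-bearing N5 joins the methyl-bearing C8. N5-N1 drops to a single bond, and C8-C4 drops to a single bond. The product `CC(=O)[N:6]1[CH2:4][C@@H:8](C)[N:5](C)[N:1]1C` is a five-membered ring of N6, N1, N5, C8 and C4, with a formal charge on none of its atoms; C8, now bonded to N5, C4, its methyl group and a hydrogen, is a stereocentre as drawn. One level throughout, B3LYP-D3(BJ)/def2-SVP, geometries and harmonic frequencies included; 298.15 K, ideal gases at 1 atm each; in this class two molecules meet at the saddle point; each barrier is taken from the separated molecules. Three terms lead from the electronic barrier to the free energy of activation: zero-point energy, thermal enthalpy, and minus the temperature times the entropy, each as a change. This step's barrier is 6.0 kcal/mol in electronic energy and 21.3 kcal/mol in free energy: a correction of +15.3 kcal/mol. The entropy term alone comes to +14.3 kcal/mol: at the saddle point two molecules move as one unit, and free motion has turned into vibration. In the 198 steps counted for this class the median correction is +15.4 kcal/mol, four in five from +14.1 kcal/mol to +16.4 kcal/mol; this step's correction lies inside that range. For a further step of the class: its electronic barrier plus 15.4 kcal/mol, margin 1.3 kcal/mol: enough in at least four of five counted steps. For this step the sum is 21.4 kcal/mol, the computed barrier 21.3 kcal/mol: a gap of 0.1 kcal/mol, inside the margin. With the geometries unchanged, a better level, ωB97M-V/def2-TZVP, gives this step an electronic barrier of 13.0 kcal/mol.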